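The case concerns this amide: `c1(c(C)noc1C)Cn1c[c:1]([NH:2][C:6]([c:7]2n(nc([cH:5]2)C)C)=[O:3])cn1`. Reading from the isoxazole end, that ring carries methyl groups on the carbons flanking its substituted carbon, and a methylene group there leads to a ring nitrogen of a pyrazole. Across that pyrazole, C1 holds N2, which bears H2 and is bonded to the carbonyl carbon C6. C6 carries O3 and joins C7 of a second pyrazole, whose ring nitrogen next to C7 bears a methyl group. The moving part is C6-N2. The motion is a turn around the carbon-nitrogen bond in an N-aryl amide. A forecast was drawn up from the structure alone, and the calculation came afterwards. The neural network potential OrbMol v2 supplied both geometries and energies.

The forecaster began from the usual arrangement of a secondary amide, with the pyrazole on N2 eclipsing O3 and H2 lying opposite, and credited this form with full donation from nitrogen into the carbonyl and a weak contact between O3 and the ring hydrogen next to C1. Turning about C6-N2 was taken to end that donation, which placed the saddle near a perpendicular geometry with N2 clearly pyramidalised. Features on both sides of the axis were thought to bring the barrier below that of a simple alkyl amide: the ring on nitrogen competed for the electrons, though an electron-rich pyrazole did this less well than a phenyl ring, and the ring on the acyl side, conjugated with the carbonyl, made C6 a weaker acceptor. The methyl on the ring nitrogen next to C7 was judged to crowd the carbonyl a little, straining the start and perhaps easing at the saddle. The distant isoxazolylmethyl group was given almost no role. With nothing around the molecule to support the polar form, the forecaster settled on a moderate barrier and a clear stretch of the axis at the saddle as the nitrogen pyramidalised.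

The potential imitates ωB97M-V/def2-TZVPD. The calculation traces the turn from end to end. In the starting form C1 stands on the side of O3, and in the final form H2 does. Along that path, the torsion O3-C6-N2-H2 moves from about -175° in the starting form to 64° at the top of the barrier and to about 0° in the final form. In the starting form the torsion O3-C6-N2-C1 is about 0°, at the top of the barrier -59°, in the final form about -165°. At the top of the barrier C1 and H2 straddle the carbonyl plane and lean toward O3. N2-C1 turns as well on the way. At the top of the barrier C6-N2 comes to 1.44 Å; it is 1.36 Å in the starting form and 1.37 Å in the final form. The sum of the three bond angles at N2 goes from 360° in the starting form to about 330° at the top of the barrier and to 358° in the final form. C6-O3 passes from 1.22 Å through 1.21 Å at the top of the barrier to 1.22 Å. In the starting form C6-C7 is 1.48 Å, at the top of the barrier 1.46 Å, in the final form 1.49 Å. The departure from flat about C7-C6 reads about 0° at the top of the barrier, against about 20° in the starting form and about 30° in the final form. Gas-phase electronic energy is meant, measured from the starting minimum. The calculation gives a climb of 16.4 kcal/mol to the saddle point. A single starting conformer underlies the barrier. On the barrier the forecaster gave 14.5 kcal/mol, which is 1.9 kcal/mol too low. The end lies at 0.7 kcal/mol against the start, which counts as level. Just one of the two paths over the top was calculated. On the axis at the saddle point the forecaster said 1.43 Å, which is 0.01 Å too short.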